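`C[N:2]([SiH3:5])[C:9](c1ccc(Cl)cc1)=[O:3]`

A: Si5-O3 has to form and Si5-N2 has to break, in this reaction as drawn: `C[N:2]([SiH3:5])[C:9](c1ccc(Cl)cc1)=[O:3]>>C/[N:2]=[C:9](\c1ccc(Cl)cc1)[O:3][SiH3:5]`.

B: Read the left side for me.

A: On the left, N2 carries a methyl group, the silyl group through Si5, and C9. C9 carries the aryl ring, with chlorine para to it, and is double-bonded to O3.

B: Now the right side.

A: There N2 still carries its methyl group and C9 its aryl ring, while Si5 is bonded to O3 and keeps its three hydrogens.

B: Name the other bonds that are drawn differently on the two sides.

A: N2-C9 rises to a double bond and C9-O3 drops to a single bond. As drawn, from left to right, this step is a 1,3-shift of a silyl group from nitrogen to oxygen.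

B: So N2 and O3 are both joined to C9, and Si5 has to pass from one to the other. Three things stay open: how high the barrier comes out, where the transition state lies, and how the two ends of the path compare in energy.

A: Those need numbers.

B: Give me the conventions for the numbers to come.

A: Unless something else is named, an energy here is an electronic energy at B3LYP-D3(BJ)/def2-SVP in the gas phase, and a barrier is counted from the minimum at the reactant end of the path. The bond orders are of Wiberg's kind, in the IAO basis and the charges are IAO charges.

B: Take Si5 with its two neighbours, O3 and N2. How far does it stand from each of them near the start?

A: At 3% of the stretch of the path in which the bonds change the electronic energy at B3LYP-D3(BJ)/def2-SVP in the gas phase is 1.6 kcal/mol above the minimum at the reactant end of the path, with Si5-O3 at 2.42 Å (bond order 0.12), Si5-N2 at 1.81 Å (0.77).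

B: Where does the transition state lie?

A: The transition state comes at 48% of the stretch of the path in which the bonds change.

B: How far have Si5-O3 and Si5-N2 changed in bond order at that transition state?

A: The two forming and breaking bonds have made 53% of their change in bond order at the transition state, on average: by that measure (under 40% early, over 60% late) it is central; where it lies on the way, in per cent of the stretch, is another measure.

B: How high is it?

A: In the calculation the step has a barrier in electronic energy above the minimum at the reactant end of the path at B3LYP-D3(BJ)/def2-SVP in the gas phase that comes to 11.6 kcal/mol. Beside it the calculation also has a barrier in electronic energy above the minimum at the reactant end of the path at ωB97M-V/def2-TZVP//B3LYP-D3(BJ)/def2-SVP in the gas phase that comes to 10.1 kcal/mol. The path runs in one stage.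

B: Now the close of the stretch. How far does Si5 stand from O3 and from N2 there?

A: At 99% of the stretch of the path in which the bonds change the electronic energy at B3LYP-D3(BJ)/def2-SVP in the gas phase is 5.6 kcal/mol above the minimum at the reactant end of the path, with Si5-O3 at 1.74 Å (bond order 0.70), Si5-N2 at 2.54 Å (0.13). The step as a whole has a reaction energy in electronic energy between the minima at the two ends of the path at B3LYP-D3(BJ)/def2-SVP in the gas phase that comes to 4.7 kcal/mol.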